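Which bonds have to be made and broken in `Clc1[c:3]([O-:5])c(cc(c1)[C@@H]1N(N=C(C1)c1c(Br)cccc1)C(=O)C)N.C[CH2:2][Br:8]>>C1C(c2c(cccc2)Br)=NN(C(C)=O)[C@H]1c1cc([c:3]([O:5][CH2:2]C)c(N)c1)Cl.[Br-:8]`? O5-C2 forms and C2-Br8 breaks. The drawing shows a substitution of halide by an aryloxide. In the substrate O5 bears the formal negative charge and is bonded to the ring carbon C3, whose two ring neighbours carry the amino group and the chlorine. In the bromoethane C2 is the methylene carbon, bonded to Br8. On the product side Br8 stands alone as bromide, with the negative charge.

How high is the saddle point between these two sides? Is that one number, or does the answer depend on what is counted, and from where? A height says little until its terms are named. The neural network potential OrbMol v2 supplied both energies and geometries. For everything below, values are gas-phase electronic energy, counted from the isolated molecules, unless noted.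

The bare electronic energy assigns this step a barrier of 4.6 kcal/mol, in electronic energy, above the separated molecules. What has to be known next is where the saddle point stands once thermal terms enter, and for free energy the soft vibrations need a treatment of their own. In the treatment of low modes after Grimme, each vibration's entropy lies between that of a harmonic oscillator and that of a free rotor, the softer vibration standing nearer the rotor, while zero-point energy and enthalpy stay harmonic. On that treatment the saddle point has a barrier of 17.6 kcal/mol, in free energy (1 atm, 298 K, low modes treated after Grimme), above the isolated molecules. How far apart do the two kinds of energy lie? On the scale of free energy, the barrier from the isolated molecules lies 13.0 kcal/mol higher than in electronic energy. The path was followed from one starting conformer.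

That leaves the zero. Two partners can be counted apart or as a pair in contact, and the sceptic has to ask what the second choice does to the figure. The electronic figure on that other zero is a barrier of 16.2 kcal/mol, in electronic energy, above the partners' complex. How far apart do the two zeros lie? Counting from the two partners' complex instead of the isolated molecules adds 11.6 kcal/mol to the electronic barrier. And in free energy the same saddle point has a barrier of 16.8 kcal/mol, in free energy, above the complex of the two partners. The potential approximates ωB97M-V/def2-TZVPD.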